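In `O=C[C@H:1]1[CH2:4][c:7]2cccc[c:8]21>>O=C/[CH:1]=[c:8]1/cccc[c:7]1=[CH2:4]` the bonds that have to change are these: C1-C4 breaks, C1-C8 rises to a double bond, and C7-C4 rises to a double bond. As drawn, from left to right, this step is an electrocyclic ring opening of a cyclobutene.

The reactant `O=C[C@H:1]1[CH2:4][c:7]2cccc[c:8]21` is a four-membered carbocycle fused to a benzene ring. The members of the four-membered ring are C1, C4, C7 and C8: C1 is joined to C4 and to C8, C4 is joined to C7, and C7 and C8 are the two fusion carbons shared with the benzene ring. C1 and C4 are the two saturated carbons of the four-membered ring, and the bond that breaks is the one that joins them. C1 is a stereocentre and bears one hydrogen and a formyl group, attached through the carbonyl carbon. C4 is a methylene group with two hydrogens and no other substituent. C7 and C8 carry no substituent of their own, and each of the other four carbons of the benzene ring bears one hydrogen. Of the four labelled atoms, then, C1 alone bears a group other than hydrogen, and that group is the formyl group.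

C1-C4 breaks, so the four-membered ring opens and the six-membered ring is the one ring left in the product `[CH2:4]=[c:7]1cccc/[c:8]1=[CH:1]/C=O`. C7 and C8 stay neighbours in that ring on both sides of the arrow. In the product, C7 carries a double bond out of the ring to C4, which is now a terminal methylene end. C8 carries a double bond out of the ring to C1. The other four ring carbons are drawn with two double bonds between them, in place of the benzene ring of the reactant. C1 keeps its hydrogen and its formyl group, so the carbonyl carbon is attached by a single bond to an alkene carbon. The stereocentre of the reactant at C1 is absent from the product, and the C1-C8 double bond is drawn with a defined configuration. The carbon-oxygen double bond of the formyl group stands unchanged on both sides. Reactant and product are isomers: one molecule goes in, one comes out, and no atom enters or leaves.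

Energies are electronic, at B3LYP-D3(BJ)/def2-SVP in the gas phase, counted from the minimum at the reactant end of the path; how far a bond has come means the share made of its change in Wiberg bond order between the path's two ends. 31.8 kcal/mol up to the saddle point, +9.8 kcal/mol from end to end of the path. At the saddle point C1-C4 measures 2.28 Å (bond order 0.52). There the breaking bond has come 54% of its way; in its class, 210 steps computed alike, the median is 45% and eight of ten lie between 41% and 49%: this step lies over the upper end of that span. Of these steps the half with a reaction energy of -9.5 kcal/mol or under has its saddle points at a median of 46%, the other half at 43%: 3 points apart, the more downhill half the further along, but step by step no tie bears it out (a correlation of +0.08 between reaction energy and progress): in this class the two halves do not part clearly; this step is of the less downhill half. Three classes computed alike, in the order of their median reaction energies, each with that median and with the median of how far the bonds have come at its saddle points: an allylboration of an aldehyde, 67 steps: -36.4 kcal/mol, 38%; a transfer of two hydrogens from an amine borane to an imine, 36 steps: -19.1 kcal/mol, 38%; this step's class, 210 steps: -9.5 kcal/mol, 45%. Eight of ten or more of the steps of this step's class keep within 4 points of its median; allow for as much on a next step of the class.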